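`NC(=O)[CH2:9]/[CH:1]=[CH:11]\[CH:2]=[CH:3]/[CH:5]=[CH2:6]>>NC(=O)/[CH:9]=[CH:1]/[CH:11]=[CH:2]\[CH:3]=[CH:5]/[CH3:6]`

`COC[CH2:9]/[CH:1]=[CH:11]\[CH:2]=[CH:3]/[CH:5]=[CH2:6]>>COC/[CH:9]=[CH:1]/[CH:11]=[CH:2]\[CH:3]=[CH:5]/[CH3:6]`

The two reactions shown share their class: either one, taken from left to right as drawn, is a [1,7]-sigmatropic hydrogen shift.

The carbamoyl member and the methoxymethyl member have the same seven-carbon chain, with its atoms in the sequence C9, C1, C11, C2, C3, C5, C6. Each side of each reaction holds one open-chain molecule. On the left-hand side, C9 is a saturated carbon carrying H9, C6 is a methylene end, and the three double bonds are C1-C11, C2-C3 and C5-C6. On the right-hand side, the former H9 stands on C6, which is a methyl end. The H9-C6 bond forms and the H9-C9 bond breaks. Each of C9-C1, C11-C2 and C3-C5 rises to a double bond, and each of C1-C11, C2-C3 and C5-C6 drops to a single bond. The one group that is changed stands on C9: a carbamoyl group in the carbamoyl member, attached through its carbonyl carbon, and a methoxymethyl group in the methoxymethyl member, attached through its methylene carbon. On both sides of both reactions this group sits directly on C9, an atom whose bonds change, at the opposite end of the chain from C6.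

Lower means more negative or less positive, and a lower member is named only where the two differ by more than 1.0 kcal/mol; in the solvent model no structure is relaxed again: reactants and products stand as optimised in the gas phase; one definition serves both members: right-hand side less left-hand side, taken between the reactant and the product, each at its lowest located minimum; what is compared throughout is the electronic reaction energy at B3LYP-D3(BJ)/def2-SVP. The carbamoyl member's reaction energy in the gas phase amounts to -5.1 kcal/mol, the methoxymethyl member's to -3.8 kcal/mol; the difference comes to 1.3 kcal/mol, and the lower value belongs to the carbamoyl member. For the reaction energy in a conductor-like polarizable continuum model of acetonitrile the calculation returns -6.1 kcal/mol for the carbamoyl member and -3.6 kcal/mol for the methoxymethyl member, so that the carbamoyl member lies 2.5 kcal/mol lower. Run the methoxymethyl member's reaction forwards and the carbamoyl member's backwards, on paper: the energy of that exchange is the methoxymethyl member's reaction energy less the carbamoyl member's. As the medium changes, the carbamoyl member's reaction energy shifts by -1.0 kcal/mol, the methoxymethyl member's by +0.2 kcal/mol: the difference goes from +1.3 kcal/mol to +2.5 kcal/mol, a change of 1.2 kcal/mol. Within the class (140 counted pairs from 63 reactions), by size, reaction energies shift by 0.2 kcal/mol in the median and differences change by 0.2 kcal/mol; eight in ten differences change by no more than 0.6 kcal/mol; a lower member is named in the gas phase in 90 pairs; in the conductor-like model of acetonitrile that member stays lower in 87, gives way in none, and the call is too close in 3; that count includes this pair. For a pair of the class that was not counted, the difference in the conductor-like model of acetonitrile can be put equal to the one in the gas phase, a rule that is off by 0.6 kcal/mol or less eight times out of ten; the ranking is kept in 87 of 90 ranked pairs; for a single reaction energy the median shift, 0.2 kcal/mol, is not above the 0.2 kcal/mol by which a difference changes; agreement between the two settings is counted; the accuracy of the continuum model is a separate matter. Carried over unchanged, this pair's difference would be off by 1.2 kcal/mol, outside the 0.6 kcal/mol allowed; in the gas phase as in the conductor-like model of acetonitrile, the lower reaction energy belongs to the carbamoyl member.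

How often such an estimate holds was counted on some computed cases of the class; for further cases it may hold less often.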